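Groups first, read straight off the drawing: `C[C:6]1=[C:1](c2cccc([N+](=O)[O-])c2)[CH2:7][C:4](=O)[O:3][CH2:5]1>>C[C:6]([C:1](c1cccc([N+](=O)[O-])c1)=[CH2:7])=[CH2:5].O=[C:4]=[O:3]`.

As drawn, from left to right, this step is a retro-hetero-Diels-Alder loss of carbon dioxide from a 3,6-dihydro-2-pyranone to a diene.

The reactant is a six-membered cyclic ester. C4 is its carbonyl carbon: it carries the exocyclic oxygen and has single bonds to the ring oxygen O3 and to C7. C7 is a methylene carbon sitting between C4 and C1. C5 is the other methylene carbon, between O3 and C6. The one carbon-carbon double bond of the ring is C1-C6. C6 carries a methyl group, and C1 carries a phenyl ring with a nitro group in the meta position.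

Two molecules stand on the product side. One is the diene, with methylene ends C5 and C7 on the inner carbons C6 and C1. The other is carbon dioxide, with C4 in the centre, bonded to O3 and to the old carbonyl oxygen.

Two bonds break: C7-C4 and C5-O3. Each joins a methylene carbon to an atom of the ester group, C7 to the carbonyl carbon and C5 to the ring oxygen. The ring comes apart into a four-carbon chain, C5, C6, C1 and C7, and a fragment holding C4 and O3. In the chain, C1-C6 drops to a single bond, while C7-C1 rises to a double bond and C6-C5 rises to a double bond. In the other fragment, O3-C4 rises to a double bond.

No structure was relaxed in a solvent model: each such model acts on the gas-phase geometries as they are; the zero of every barrier is the reactant at its lowest located minimum; barriers are told in electronic energy, at B3LYP-D3(BJ)/def2-SVP.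

The barrier of this step is 38.6 kcal/mol in the gas phase, 37.8 kcal/mol in a conductor-like polarizable continuum model of toluene: a change of -0.8 kcal/mol.

In the class as counted, 493 steps, the median shift of the barrier is -1.2 kcal/mol; eight of ten lie between -2.2 kcal/mol and -0.4 kcal/mol; this step, itself counted, lies within that span.

For a further step that belongs to this class, the estimate of the barrier in the conductor-like model of toluene is the value in the gas phase less 1.2 kcal/mol, plus or minus 1.0 kcal/mol, the farthest that the span runs from its median; the margin is on the shift alone, not on how true the continuum model is; more than half of the median shift is margin here (1.0 kcal/mol of 1.2 kcal/mol): the direction carries to a further step, the size much less so.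

With this step's own numbers the rule reads 38.6 kcal/mol less 1.2 kcal/mol, or 37.4 kcal/mol; in the conductor-like model of toluene the calculation finds 37.8 kcal/mol, a distance of 0.4 kcal/mol, inside the margin; with nothing taken off the gap would be 0.8 kcal/mol.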